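`FC(F)(F)[C:7]#[N+:1][S-:6].C[C:3](c1c(F)c(F)c(F)c(F)c1F)=[O:8]`

A trifluoromethyl group sits on C7 of the nitrile sulfide, and a methyl group and a pentafluorophenyl ring sit on the carbonyl carbon C3 of the ketone: `FC(F)(F)[C:7]#[N+:1][S-:6].C[C:3](c1c(F)c(F)c(F)c(F)c1F)=[O:8]>>C[C@@:3]1(c2c(F)c(F)c(F)c(F)c2F)[S:6][N:1]=[C:7](C(F)(F)F)[O:8]1`. The step drawn here, read from left to right, is a 1,3-dipolar cycloaddition of a nitrile sulfide to a carbonyl group. One reactant, `FC(F)(F)[C:7]#[N+:1][S-:6]`, contains the chain C7, N1, S6, with a triple bond between C7 and N1, a positive formal charge on N1 and a negative formal charge on the terminal sulfur S6. The other reactant, `C[C:3](=[O:8])c1c(F)c(F)c(F)c(F)c1F`, is an aryl methyl ketone whose six-membered carbon ring bears fluorine on all five positions beside the one that holds C3; its carbonyl oxygen is O8. Two bonds form: the carbon end of the chain bonds to the carbonyl oxygen in the new bond C7-O8, and the sulfur end bonds to the carbonyl carbon in the new bond S6-C3. No bond is lost outright in the drawing. The triple bond C7-N1 drops to a double bond, and the double bond O8-C3 drops to a single bond. The product, `C[C@:3]1(c2c(F)c(F)c(F)c(F)c2F)[O:8][C:7](C(F)(F)F)=[N:1][S:6]1`, is a five-membered ring with the sequence C3, S6, N1, C7, O8, and it carries no formal charges. Its ring holds two carbons and three different heteroatoms. C7 has two neighbours in the reactant and three in the product; C3 has three and four. In the product, C3 bears four different groups and is drawn with one configuration.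

All energies are electronic energies in the gas phase; the two levels differ in how the energy is computed, not in the structures: the geometries are those of B3LYP-D3(BJ)/def2-SVP; a reaction energy is the difference between the separate, relaxed molecules of the two sides. For this step the calculation gives a reaction energy of -35.1 kcal/mol at B3LYP-D3(BJ)/def2-SVP and of -31.3 kcal/mol at B3LYP-D3(BJ)/def2-TZVP, a shift of +3.8 kcal/mol. Over 67 counted steps of this class, shifts run from +2.2 kcal/mol to +3.8 kcal/mol in eight cases of ten, with a median of +3.0 kcal/mol; this step, one of those counted, lies at the upper end of that span. On a further step of the class, add 3.0 kcal/mol to its reaction energy at B3LYP-D3(BJ)/def2-SVP to estimate the one at B3LYP-D3(BJ)/def2-TZVP, usually to within 0.8 kcal/mol, as far as that span reaches from the median; such a margin covers the move from one level to the other and says nothing of the error left at the second. This step by the rule: -35.1 kcal/mol plus 3.0 kcal/mol comes to -32.1 kcal/mol; the calculation at B3LYP-D3(BJ)/def2-TZVP has -31.3 kcal/mol, 0.8 kcal/mol away, inside the margin; the rule aside, 3.8 kcal/mol separates the value at B3LYP-D3(BJ)/def2-SVP from the value at B3LYP-D3(BJ)/def2-TZVP.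

How often such an estimate holds was counted on some computed cases of the class; for further cases it may hold less often.

On the same geometries the more reliable ωB97M-V/def2-TZVP gives this step a reaction energy of -43.9 kcal/mol.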